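Study notes on one step: `O([c:3]1c(cc[c:5]([cH:6]1)C1c2c(cc(c(OC)c2)OC)CCN=1)OC)C.[CH3:9]>>c1(OC)c(OC)cc2c(c1)CCN=C2[C:5]1[C@@H:6]([C:3](C(OC)=CC=1)OC)[CH3:9]`.

The forecaster reasoned that the new bond would turn C6 into a saturated centre and take the ring out of its aromatic state. The change drawn is an addition of a small carbon radical to a carbon of a six-membered aromatic ring. C6 carries a hydrogen and sits in the ring between C5 and C3. C3 carries a methoxy group, and C5 carries the imine carbon of the second ring system. In the product C6 carries the methyl carbon C9 as well as its hydrogen. C6-C9 forms, while C5-C6 and C6-C3 each drop to a single bond.

The forecaster expected a radical spread over C3, C5 and the para carbon. It reasoned that the lost ring stabilisation would be the main cost. It thought the new bond would partly offset that cost. The imine at C5 should accept some spin density through conjugation. The forecaster reasoned that the developing radical would have large density on the carbon next to C6. The forecaster thought a twist of the imine-bearing ring would limit that conjugation. The methoxy group at C3 should offer some lone-pair help. The forecaster judged that gain to be small because a methyl radical would be nearly neutral in polarity. The two substituted neighbours of C6 might hinder the attack slightly. The forecaster assumed that an approach roughly perpendicular to the ring would largely avoid them. The forecaster concluded that the barrier would lie slightly below that of plain benzene. It pictured an early transition state with the methyl group far from C6. The forecaster expected the forming bond there to be long.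

Now the calculation. For the energies, barriers start from the separate molecules, in gas-phase electronic energy. A neural network potential named OrbMol v2 provided geometries and energies.

The step costs a barrier of 7.9 kcal/mol. The blind forecast of 7.0 kcal/mol for the barrier turned out 0.9 kcal/mol too low. The other energy to note is a -14.9 kcal/mol reaction energy between the separated, relaxed molecules of the two sides. The path was followed from one starting conformer.

For the ring bonds at C6, the optimised structures have a C5-C6 distance of 1.40 Å at the reactant end of the path and C6-C3 at 1.38 Å at the path's start. Next come C5-C6 at 1.43 Å in the transition state and C6-C3 at 1.41 Å at the transition state. Then come C5-C6 at 1.51 Å at the path's product end and C6-C3 at 1.50 Å at the product end of the path.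

The new bond shows C6-C9 at 1.55 Å at the product end of the path. Set beside that stands C6-C9 at 2.16 Å in the transition state, and the forecast of 2.28 Å for C6-C9 was 0.12 Å too long. The potential imitates ωB97M-V in def2-TZVPD. One shift fitted to DFT on like steps raised the energy of the separated reactants by four tenths of a kcal/mol.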